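The bonds that have to be made in `C[C:3]#[N+:9][CH2-:2].CC(C)/[CH:5]=[CH:8]/[N+](=O)[O-]>>CC(C)[C@@H:5]1[C:3](C)=[N:9][CH2:2][C@H:8]1[N+](=O)[O-]` are C3-C5 and C2-C8, and the drawing shows none broken outright. As drawn, from left to right, this step is a 1,3-dipolar cycloaddition of a nitrile ylide to an alkene. On the left stand two molecules. In the nitrile ylide, C2 is a methylene end with a formal negative charge; it is bound to N9, which carries a formal positive charge, and N9 is triple-bonded to C3, which bears a methyl group. The alkene partner is an open-chain nitroalkene: C5 carries an isopropyl group and one hydrogen, C8 carries a nitro group and one hydrogen, and the two groups stand trans across the double bond between these carbons. On the right stands one molecule, with a five-membered ring of C2, N9, C3, C5 and C8. The new bond C3-C5 joins the ylide carbon bearing the methyl group to the alkene carbon bearing the isopropyl group; the new bond C2-C8 joins the methylene end to the carbon bearing the nitro group. C5-C8 drops to a single bond. Between C3 and N9 the drawing has a double bond in place of the triple one, and the formal charges on C2 and N9 are gone. C5 and C8 are stereocentres in the product, each drawn with a defined configuration. By reaction energy is meant the difference between the separate, relaxed molecules of the two sides; the energies are electronic, in the gas phase; both levels are run on one set of geometries, from B3LYP-D3(BJ)/def2-SVP. For this step the calculation gives a reaction energy of -72.9 kcal/mol at B3LYP-D3(BJ)/def2-SVP and of -67.3 kcal/mol at B3LYP-D3(BJ)/def2-TZVP; the shift is +5.6 kcal/mol. In this class, with 262 steps counted, the shift has a median of +4.9 kcal/mol, eight of ten from +4.1 kcal/mol to +5.8 kcal/mol; this step, one of those counted, lies inside that span. For a further step in this class, add 4.9 kcal/mol to the value at B3LYP-D3(BJ)/def2-SVP, and the result estimates its reaction energy at B3LYP-D3(BJ)/def2-TZVP, with a margin of 0.9 kcal/mol, that span's farthest reach from its median; that margin is on the change of level alone. For this step the rule yields -72.9 kcal/mol plus 4.9 kcal/mol, that is -68.0 kcal/mol, where B3LYP-D3(BJ)/def2-TZVP gives -67.3 kcal/mol, a gap of 0.7 kcal/mol, inside the margin. B3LYP-D3(BJ)/def2-TZVP puts this step's reaction energy too high: on the same geometries ωB97M-V/def2-TZVP gives -79.6 kcal/mol.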